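What could the forecaster see, and what not? It saw two drawn molecules, the product, and the list of bonds that change; it saw no length, no energy and no bond order. The reaction as drawn is `N#C[C:8]#[N+:2][O-:9].C[C:3]1=[CH:6]CCCC1=O>>C[C@:3]12C(=O)CCC[C@H:6]1[O:9][N:2]=[C:8]2C#N`. To name the molecules: partner A is `N#C[C:8]#[N+:2][O-:9]`, which bears N2, C8 and O9, and partner B is `C[C:3]1=[CH:6]CCCC1=O`, which bears C3 and C6. Anyone can read the rest off the drawing. C8 carries a cyano group and is joined to N2, which is joined to O9. C3 bears a methyl group and stands next to the ketone carbon of a six-membered ring. C6 is its neighbour across the ring double bond and bears one hydrogen. C8-C3 forms and O9-C6 forms, and a new ring is fused onto the old one.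

From this the forecaster reasoned toward three things. The forecaster judged C8 to be the electrophilic end of its molecule and O9 the nucleophilic end. It reasoned that C6 was the electrophilic end of the double bond and that C3 was the electron-richer one. The forecaster concluded that the pairing was electronically matched, so that neither new bond should run away from the other. The forecaster thought that C3 would become a quaternary centre and that its new bond would therefore stay somewhat long. The forecaster argued that the carbon end of such a molecule carries the larger frontier coefficient, and it reasoned that the carbon-carbon contact should therefore be the tighter of the two. On the barrier, the forecaster judged both molecules to be electron-poor, so that a strong pairing of giver and taker would be missing. It expected the trisubstituted double bond to add a further cost, and it assumed that part of the price of bringing two molecules together would already be paid in the complex. On the look of the saddle point, the forecaster pictured new bonds still clearly stretched and little pyramidalization, and it concluded that the saddle point should be central.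

What has to be known now? To begin with, whether the stationary point is a proper saddle point and what moves in it. The optimised structure has a single imaginary frequency of 395i cm-1, and the reacting atoms form a ring of five atoms there. As for the course of events, along the path the bonds change in one stage.

How long is the carbon-carbon contact? The saddle point shows C8-C3 at 2.26 Å at the transition state. The forecast of 2.20 Å for C8-C3 was 0.06 Å too short, which counts as a hit. And the carbon-oxygen contact? In the same structure one finds O9-C6 at 2.30 Å. For this second distance, the forecast of 2.35 Å for O9-C6 was 0.05 Å too long, which counts as a hit.

Which orbitals face each other? On the frontier gaps, the gap from the HOMO of partner A to the LUMO of partner B at B3LYP-D3(BJ)/def2-SVP, 7.0 eV, is larger than the gap from the HOMO of partner B to the LUMO of partner A at B3LYP-D3(BJ)/def2-SVP, 4.3 eV. In which direction does charge move? That question needs a definition: charges are IAO charges and bond orders are Wiberg bond orders in the IAO basis, at B3LYP-D3(BJ)/def2-SVP. According to the calculation, partner A has taken up 0.10 e of charge at the transition state.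

What does it cost to bend each molecule into the shape it has at the saddle point? An energy needs a convention. Here it is: the level is M06-2X/def2-TZVP//B3LYP-D3(BJ)/def2-SVP in the gas phase and the energies are given in free energy (harmonic, 1 M), unless something else is named; a barrier is counted from the complex of the two partners. On the two costs of bending, the electronic distortion energy of partner A at B3LYP-D3(BJ)/def2-SVP in the gas phase, 21.5 kcal/mol, is larger than that of partner B, 5.2 kcal/mol.

How high is the barrier in free energy, and how much depends on the functional? Across the methods tried, the barrier in free energy (harmonic, 1 M) above the complex of the two partners in the gas phase, always with the saddle point and the minima on both sides as optimised at B3LYP-D3(BJ)/def2-SVP, comes to 20.3 kcal/mol at B3LYP-D3(BJ)/def2-SVP, 23.8 kcal/mol at B3LYP/6-31G(d), 18.0 kcal/mol at B3LYP-D3(BJ)/6-31G(d), 20.8 kcal/mol at PBE0-D3(BJ)/def2-TZVP and 25.6 kcal/mol at M06-2X/def2-TZVP. Regarding that height, the blind forecast of 24.0 kcal/mol for the barrier in free energy (harmonic, 1 M) above the complex of the two partners at M06-2X/def2-TZVP//B3LYP-D3(BJ)/def2-SVP in the gas phase was 1.6 kcal/mol too low, which counts as a hit. Where does the path end? The calculation arrives at a reaction energy of -29.7 kcal/mol in free energy (harmonic, 1 M) between the minima at the two ends of the path at M06-2X/def2-TZVP//B3LYP-D3(BJ)/def2-SVP in the gas phase.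

How far have the new bonds come at the saddle point? Bond by bond, C8-C3 has covered 27% of the way to its product bond order at the transition state, and O9-C6 has covered 25% of the way to its product bond order. The calculation also assigns a synchronicity of 0.95 at the transition state. On where the saddle point lies along the path, the blind forecast that the transition state would be central does not hold: the saddle point is early.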